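Start at the reactant end of the path, before any bond has started to change: two separate molecules, each with its bonds as drawn. The whole step, left to right, with the reacting atoms labelled: `CC(=O)[N-:3][N+:6](C)=[CH2:1].O=[N+]([O-])[CH:8]=[CH2:9]>>CC(=O)[N:3]1[N:6](C)[CH2:1][CH2:9][C@H:8]1[N+](=O)[O-]`. As drawn, from left to right, this step is a 1,3-dipolar cycloaddition of an azomethine imine to an alkene.

Left partner, for my own later use. The azomethine imine offers a chain of three reacting atoms: C1, N6 and N3. C1 is a methylene end, with two hydrogens and a double bond to N6. N6 bears the formal plus charge and a methyl group. N3 is joined to N6 by a single bond, and it bears the formal minus charge and an acetyl group, so the carbonyl carbon sits directly on N3.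

Right partner: nitroethene. Its double bond runs between C8 and C9. C8 carries the nitro group and one hydrogen. C9 is a methylene end with two hydrogens and no other group. The nitro group is the same on both sides of the arrow.

Now the bond changes, one at a time. C1-C9 forms: the methylene end of the azomethine imine joins the methylene end of nitroethene. N3-C8 forms: the nitrogen with the acetyl group joins the carbon with the nitro group. C1-N6 drops to a single bond. C9-C8 drops to a single bond. No bond breaks, and the nitrogen-nitrogen bond is single on both sides as drawn.

Product side. The formal charges on N3 and N6 are gone, and each of these nitrogens has three single bonds: N3 to the acetyl carbon, N6 and C8; N6 to the methyl carbon, N3 and C1. The product has one ring of five atoms, running N3, N6, C1, C9, C8 and back to N3. The acetyl group stays on N3 and the methyl group on N6. The nitro group stays on C8, so the ring atoms bearing acetyl and nitro are neighbours. C1 and C9 are now two ring methylene groups side by side. C8 has four different neighbours, N3, C9, the nitro nitrogen and a hydrogen, which makes it a stereocentre, drawn as one configuration. Neither reactant has a stereocentre.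

Question for the path: at the saddle point, what lengths and bond orders do C1-C9 and N3-C8 have?

A bond's progress is the share made of its change in Wiberg bond order from end to end of the path; the energies, electronic, in the gas phase, at B3LYP-D3(BJ)/def2-SVP, count from the complex of the two partners. The step has a barrier of 7.4 kcal/mol and a reaction energy of -36.4 kcal/mol. The saddle point has C1-C9 at 2.08 Å (bond order 0.44) and N3-C8 at 2.49 Å (bond order 0.17). The 120 steps of its class, computed alike, have a median of 31% for how far the two forming bonds have come at the saddle point, and eight of ten lie between 27% and 34%; here it is 29% on the mean: this step lies inside that span. Cut in two at their median reaction energy, -37.5 kcal/mol, these steps stand so: the more downhill half has its saddle points at a median of 31%, the other half at 32%: within a point of each other: in this class the two halves do not part; this step is of the less downhill half. Three classes, computed alike and ordered by their median reaction energies, each with that median and, behind it, the median of how far the bonds have come at its saddle points: this step's own class, 120 steps: -37.5 kcal/mol, 31%; 2,117 steps of the kind a Claisen-type [3,3]-sigmatropic rearrangement of an allyl vinyl or allyl aryl ether, sulfide or amine: -16.3 kcal/mol, 44%; 45 steps of the kind a loss of dihydrogen from a cyclohexa-1,4-diene to an arene: -3.4 kcal/mol, 47%. On a next step of this step's class allow for 4 points to either side of the class's median: eight of ten or more of its steps lie within that.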